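A: Start from what is drawn. The reactant `O[CH:1]1[O:3][CH2:5][O:8]1` is a ring of four atoms, two carbons and two oxygens in alternation. C1 carries a hydroxy group and one hydrogen, and it is bonded to both ring oxygens, O3 and O8. C5 is a plain methylene carbon between the same two oxygens.

B: And the products?

A: `[O:3]=[CH:1]O` and `[CH2:5]=[O:8]`. C1-O8 breaks and C5-O3 breaks. C1-O3 rises to a double bond, and C5-O8 rises to a double bond. The reacting atoms are the four ring atoms themselves.

B: What would one expect from the drawing alone?

A: A forecaster who saw only the structures expected a single transition state with the two cleavages unequal. The forecaster reasoned that stretching C1-O8 would leave cationic character on a carbon flanked by two oxygen lone pairs. It reasoned that the other choice would put that character on C5 with only one oxygen beside it. So it expected C1-O8 to change before C5-O3.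

B: And the height and place of the top?

A: The forecaster thought that the cost of stretching a ring bond would be offset by the opening of the small ring and by the gain of two carbonyl groups. It reasoned that the hydroxy group should help as well. The forecaster expected the transition state to lie in the middle of the path. It also expected a distinct second phase in which C5-O3 would cleave, a path in two stages.

B: Then walk the path. Conventions before anything else.

A: For the energies, the level is B3LYP-D3(BJ)/def2-SVP in the gas phase and the energies are given in electronic energy, unless something else is named; a barrier is counted from the minimum at the reactant end of the path. For the bonds, the bond orders are of Wiberg's kind, in the IAO basis.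

B: Where do the two breaking bonds stand at the top?

A: The calculation gives the summit plainly: at 48% of the stretch of the path in which the bonds change the electronic energy at B3LYP-D3(BJ)/def2-SVP in the gas phase is 29.7 kcal/mol above the minimum at the reactant end of the path, with C1-O8 at 1.94 Å (bond order 0.33), C5-O3 at 1.72 Å (0.53).

B: How high is that as a barrier?

A: The calculation gives a 29.7 kcal/mol barrier in electronic energy above the minimum at the reactant end of the path at B3LYP-D3(BJ)/def2-SVP in the gas phase. On the same geometries it also gives a 31.2 kcal/mol barrier in electronic energy above the minimum at the reactant end of the path at ωB97M-V/def2-TZVP//B3LYP-D3(BJ)/def2-SVP in the gas phase.

B: Against the guess?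

A: On the height, the blind forecast of 33.0 kcal/mol for the barrier in electronic energy above the minimum at the reactant end of the path at B3LYP-D3(BJ)/def2-SVP in the gas phase came out 3.3 kcal/mol too high.

B: And the location?

A: On that point, the blind forecast that the transition state would be central holds: judged by how far the bond changes have come, the transition state is central.

B: Now the product end. What is left of the two ring bonds there?

A: Close to the end of the stretch, at 97% of the stretch of the path in which the bonds change the electronic energy at B3LYP-D3(BJ)/def2-SVP in the gas phase is 3.3 kcal/mol above the minimum at the reactant end of the path, with C1-O8 at 2.32 Å (bond order 0.03), C5-O3 at 2.14 Å (0.10).

B: Which of the two bonds goes ahead of the other?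

A: On the sequence, the blind forecast that C1-O8 would change before C5-O3 along the path has the numbers leaning its way: they put C1-O8 ahead, though not by enough on every measure for a firm call.

B: And the form of the path as a whole?

A: On the form, the forecast that the path would run in two stages does not hold: the path runs in one stage.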